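What is the barrier for this ring to lose dihydrogen, and which number should I quote?

Let's begin with the drawing: `C[C:2]1=[CH:9][CH2:8][C:3](c2ccc(Br)cc2)=[CH:4][CH2:5]1>>C[c:2]1[cH:9][cH:8][c:3](-c2ccc(Br)cc2)[cH:4][cH:5]1.[H][H]`. The six-membered ring carries a methyl group on C2 and a bromophenyl group on C3. The two carbons that give up hydrogen are C5 and C8, both methylene carbons. C5 is bonded to C2 and C4, while C8 is bonded to C3 and C9. So each substituent stands next to a reacting carbon, and neither stands on one. The C5-H5 bond breaks, the H8-C8 bond breaks, and the H8-H5 bond forms.

As drawn, from left to right, this step is a loss of dihydrogen from a cyclohexa-1,4-diene to an arene.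

Before looking at any result, ask what the structures suggest. The forecaster reasoned that the barrier would come from two bonds breaking at once. It reasoned that the two hydrogens would have to approach each other across a ring short of planar. From the structures one would expect the new arene ring to be the driving force. The forecaster reasoned that breaking two carbon-hydrogen bonds to make one hydrogen-hydrogen bond would pay for much of that gain. It thought the biaryl conjugation of the bromophenyl group would add some stabilization in the product. The forecaster expected a reaction energy slightly below zero.

You asked for one barrier, yet one saddle point can be quoted as several correct numbers, so we take them in turn. Before any energy, fix the convention: unless something else is named, an energy here is an electronic energy at ωB97M-V/def2-TZVP on geometries from B3LYP-D3(BJ)/def2-SVP in the gas phase, and a barrier is counted from the minimum at the reactant end of the path.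

The calculation finds a barrier in electronic energy above the minimum at the reactant end of the path at ωB97M-V/def2-TZVP//B3LYP-D3(BJ)/def2-SVP in the gas phase that comes to 50.0 kcal/mol. The blind forecast of 44.0 kcal/mol for the barrier in electronic energy above the minimum at the reactant end of the path at ωB97M-V/def2-TZVP//B3LYP-D3(BJ)/def2-SVP in the gas phase was 6.0 kcal/mol too low.

Zero-point energy enters next, giving a barrier in electronic energy with zero-point energy above the minimum at the reactant end of the path at ωB97M-V/def2-TZVP//B3LYP-D3(BJ)/def2-SVP in the gas phase that comes to 45.4 kcal/mol. Enthalpy comes next, with a barrier in enthalpy above the minimum at the reactant end of the path at ωB97M-V/def2-TZVP//B3LYP-D3(BJ)/def2-SVP in the gas phase that comes to 45.0 kcal/mol.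

The quantity of activation that enters the rate of the step is the difference between the saddle point and the starting minimum once heat and molecular motion are counted as well. The harmonic treatment gives a barrier in free energy (harmonic, 1 atm) above the minimum at the reactant end of the path at ωB97M-V/def2-TZVP//B3LYP-D3(BJ)/def2-SVP in the gas phase that comes to 46.0 kcal/mol. Treating the low modes after Grimme gives a barrier in free energy (low modes after Grimme, 1 atm) above the minimum at the reactant end of the path at ωB97M-V/def2-TZVP//B3LYP-D3(BJ)/def2-SVP in the gas phase that comes to 45.8 kcal/mol. The other standard state, with harmonic modes, shows a barrier in free energy (harmonic, 1 M) above the minimum at the reactant end of the path at ωB97M-V/def2-TZVP//B3LYP-D3(BJ)/def2-SVP in the gas phase that comes to 46.0 kcal/mol. With the low modes after Grimme, that standard state shows a barrier in free energy (low modes after Grimme, 1 M) above the minimum at the reactant end of the path at ωB97M-V/def2-TZVP//B3LYP-D3(BJ)/def2-SVP in the gas phase that comes to 45.8 kcal/mol.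

Last comes the place where the step leads. The path ends in a reaction energy in electronic energy between the minima at the two ends of the path at ωB97M-V/def2-TZVP//B3LYP-D3(BJ)/def2-SVP in the gas phase that comes to 0.7 kcal/mol. The blind forecast of -4.0 kcal/mol for the reaction energy in electronic energy between the minima at the two ends of the path at ωB97M-V/def2-TZVP//B3LYP-D3(BJ)/def2-SVP in the gas phase was 4.7 kcal/mol too low. The same two minima show a reaction energy in electronic energy between the minima at the two ends of the path at B3LYP-D3(BJ)/def2-SVP in the gas phase that comes to -1.7 kcal/mol.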